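Two groups flank the reacting atoms in `O=[N+]([O-])c1cccc([C:8]#[N+:4][O-:9])c1.CC(=O)[C:2]#[CH:1]>>CC(=O)[c:2]1[c:8](-c2cccc([N+](=O)[O-])c2)[n:4][o:9][cH:1]1`. C8 carries a phenyl ring with a nitro group in the meta position, and O9 sits on N4. C2 carries the acetyl group, while C1 carries only a hydrogen. As drawn, from left to right, this step is a 1,3-dipolar cycloaddition of a nitrile oxide to an alkyne. Two bonds form, C8-C2 and O9-C1, and the reacting atoms make a ring of five atoms at the transition state.

What should the step cost, and what should it release? The forecaster reasoned that the isoxazole ring would be conjugated all round. That gain in bonding should make the reaction strongly downhill. The forecaster thought that lost conjugation between the dipole and the nitrophenyl ring would temper this slightly. The forecaster mistakenly reasoned that C8 on the acetyl-bearing C2 would mean a poorer orbital match than the reverse pairing, when in fact the drawn pairing matches the dipole's nucleophilic end, O9, with the alkyne's electrophilic end, C1. The forecaster argued that the nitro and acetyl groups would both lower the frontier orbitals, so that neither partner should be strongly activated toward the other. On the forecaster's reasoning, both points should keep the barrier from being very low.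

How high is the climb? The level is ωB97M-V/def2-TZVP//B3LYP-D3(BJ)/def2-SVP in the gas phase, the energies are given in electronic energy and a barrier is counted from the separated molecules, unless something else is named. The step faces a barrier that comes to 9.6 kcal/mol in electronic energy above the separated molecules at ωB97M-V/def2-TZVP//B3LYP-D3(BJ)/def2-SVP in the gas phase. The blind forecast of 14.5 kcal/mol for the barrier in electronic energy above the separated molecules at ωB97M-V/def2-TZVP//B3LYP-D3(BJ)/def2-SVP in the gas phase lies 4.9 kcal/mol over the calculated value.

Which kind of energy is meant? The first correction leads to a barrier that comes to 10.3 kcal/mol in electronic energy with zero-point energy above the separated molecules at ωB97M-V/def2-TZVP//B3LYP-D3(BJ)/def2-SVP in the gas phase. Next comes a barrier that comes to 10.0 kcal/mol in enthalpy above the separated molecules at ωB97M-V/def2-TZVP//B3LYP-D3(BJ)/def2-SVP in the gas phase. The calculation then has a barrier that comes to 22.7 kcal/mol in free energy (harmonic, 1 atm) above the separated molecules at ωB97M-V/def2-TZVP//B3LYP-D3(BJ)/def2-SVP in the gas phase. The treatment of low modes after Grimme gives each vibration an entropy between that of a harmonic oscillator and that of a free rotor, closer to the rotor the softer the vibration, while zero-point energy and enthalpy stay harmonic. That treatment gives a barrier that comes to 23.8 kcal/mol in free energy (low modes after Grimme, 1 atm) above the separated molecules at ωB97M-V/def2-TZVP//B3LYP-D3(BJ)/def2-SVP in the gas phase. A change of standard state leads to a barrier that comes to 20.8 kcal/mol in free energy (harmonic, 1 M) above the separated molecules at ωB97M-V/def2-TZVP//B3LYP-D3(BJ)/def2-SVP in the gas phase, and with the low modes treated in that way to a barrier that comes to 22.0 kcal/mol in free energy (low modes after Grimme, 1 M) above the separated molecules at ωB97M-V/def2-TZVP//B3LYP-D3(BJ)/def2-SVP in the gas phase.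

What does the method do on unchanged structures? On the geometries optimised at B3LYP-D3(BJ)/def2-SVP, the saddle point's and those of the minima on both sides, the barrier in electronic energy above the separated molecules in the gas phase comes to 5.9 kcal/mol at B3LYP-D3(BJ)/def2-SVP, 4.1 kcal/mol at B3LYP-D3(BJ)/6-31G(d), 8.5 kcal/mol at B3LYP-D3(BJ)/def2-TZVP, 9.5 kcal/mol at ωB97X-D/def2-SVP and 9.6 kcal/mol at ωB97M-V/def2-TZVP. Set against the level of the geometry, in electronic energy in the gas phase, the change from B3LYP-D3(BJ)/def2-SVP to B3LYP-D3(BJ)/6-31G(d)//B3LYP-D3(BJ)/def2-SVP lowers the barrier, counted from the separated molecules, by 1.8 kcal/mol. In the second comparison, in electronic energy in the gas phase, the change from B3LYP-D3(BJ)/def2-SVP to B3LYP-D3(BJ)/def2-TZVP//B3LYP-D3(BJ)/def2-SVP raises the barrier, counted from the separated molecules, by 2.6 kcal/mol. For the third, in electronic energy in the gas phase, the change from B3LYP-D3(BJ)/def2-SVP to ωB97X-D/def2-SVP//B3LYP-D3(BJ)/def2-SVP raises the barrier, counted from the separated molecules, by 3.6 kcal/mol.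

What does a continuum around the molecules do? With the first solvent, at B3LYP-D3(BJ)/def2-SVP, in electronic energy, a conductor-like polarizable continuum model of toluene in place of the gas phase raises the barrier, counted from the separated molecules, by 1.7 kcal/mol, and at B3LYP-D3(BJ)/def2-SVP, in electronic energy, the SMD (solvation model based on density) continuum model of toluene in place of the gas phase raises the barrier, counted from the separated molecules, by 2.6 kcal/mol. With the second, at B3LYP-D3(BJ)/def2-SVP, in electronic energy, a conductor-like polarizable continuum model of acetonitrile in place of the gas phase raises the barrier, counted from the separated molecules, by 3.3 kcal/mol, and at B3LYP-D3(BJ)/def2-SVP, in electronic energy, the SMD (solvation model based on density) continuum model of acetonitrile in place of the gas phase raises the barrier, counted from the separated molecules, by 3.5 kcal/mol.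

Where does the step lead? The path has a reaction energy of -78.7 kcal/mol in electronic energy between the minima at the two ends of the path at ωB97M-V/def2-TZVP//B3LYP-D3(BJ)/def2-SVP in the gas phase. The geometry's own level has a reaction energy of -73.8 kcal/mol in electronic energy between the minima at the two ends of the path at B3LYP-D3(BJ)/def2-SVP in the gas phase. The separated species have a reaction energy of -86.6 kcal/mol in electronic energy between the separate, relaxed molecules of the two sides at ωB97M-V/def2-TZVP//B3LYP-D3(BJ)/def2-SVP in the gas phase. The blind forecast of -62.0 kcal/mol for the reaction energy in electronic energy between the separate, relaxed molecules of the two sides at ωB97M-V/def2-TZVP//B3LYP-D3(BJ)/def2-SVP in the gas phase lies 24.6 kcal/mol over the calculated value.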